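`C[N-:5][N+:1]#[C:2]c1cccc(C(F)(F)F)c1.COC(=O)[C:7]#[N:3]`

Before any numbers, I look at what sits on the atoms that have to react. In the first reactant, a methyl group stands on the negatively charged N5. N5 is joined to the positively charged N1, and N1 is joined to C2 by a triple bond. C2 carries an aryl ring with a trifluoromethyl group in the meta position. In the second reactant, the ester group stands on C7, and C7 is joined to N3 by the triple bond of the cyano group.

Drawn out, the step is `C[N-:5][N+:1]#[C:2]c1cccc(C(F)(F)F)c1.COC(=O)[C:7]#[N:3]>>COC(=O)[c:7]1[n:5](C)[n:1][c:2](-c2cccc(C(F)(F)F)c2)[n:3]1`.

As drawn, from left to right, this step is a 1,3-dipolar cycloaddition of a nitrile imine to a cyano group.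

C2-N3 and N5-C7 are the two new bonds, and they join the two molecules at both ends, so a ring closes. The product holds a five-membered ring of three nitrogens and two carbons, and the methyl, aryl and ester groups all stay on it.

Anyone planning this coupling has three plain questions. How high is the barrier? What does each level of theory give for that same saddle point? And how far does each value lie from the value at the level used for the geometries?

The saddle point and the minima on both sides were optimised at B3LYP-D3(BJ)/def2-SVP, and every other level here is a single point on those geometries. For this text, unless the sentence names something else, read every energy as electronic energy at B3LYP-D3(BJ)/def2-SVP in the gas phase and every barrier as measured from the complex of the two partners.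

The climb to the saddle point comes out as an 8.6 kcal/mol barrier at B3LYP-D3(BJ)/def2-SVP in the gas phase, in electronic energy, above the complex of the two partners. Next comes an 8.5 kcal/mol barrier at B3LYP-D3(BJ)/def2-TZVP//B3LYP-D3(BJ)/def2-SVP in the gas phase, in electronic energy, above the complex of the two partners. A third level gives a 7.3 kcal/mol barrier at PBE0-D3(BJ)/def2-SVP//B3LYP-D3(BJ)/def2-SVP in the gas phase, in electronic energy, above the complex of the two partners. The calculation then has a 9.9 kcal/mol barrier at M06-2X/6-31G(d)//B3LYP-D3(BJ)/def2-SVP in the gas phase, in electronic energy, above the complex of the two partners. The fifth level gives a 10.7 kcal/mol barrier at M06-2X/6-311+G(d,p)//B3LYP-D3(BJ)/def2-SVP in the gas phase, in electronic energy, above the complex of the two partners.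

Now the two ends of the path, from the separate pair's complex to the finished ring. The optimised structures give a reaction energy of -84.1 kcal/mol at B3LYP-D3(BJ)/def2-SVP in the gas phase, in electronic energy, between the minima at the two ends of the path. Next comes a reaction energy of -78.1 kcal/mol at B3LYP-D3(BJ)/def2-TZVP//B3LYP-D3(BJ)/def2-SVP in the gas phase, in electronic energy, between the minima at the two ends of the path. The third level gives a reaction energy of -96.2 kcal/mol at PBE0-D3(BJ)/def2-SVP//B3LYP-D3(BJ)/def2-SVP in the gas phase, in electronic energy, between the minima at the two ends of the path. Then there is a reaction energy of -91.3 kcal/mol at M06-2X/6-31G(d)//B3LYP-D3(BJ)/def2-SVP in the gas phase, in electronic energy, between the minima at the two ends of the path. The fifth level gives a reaction energy of -87.1 kcal/mol at M06-2X/6-311+G(d,p)//B3LYP-D3(BJ)/def2-SVP in the gas phase, in electronic energy, between the minima at the two ends of the path.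

Back to the barrier, with each level set beside the one used for the geometries. Taking the levels in the same order, in electronic energy in the gas phase, the change from B3LYP-D3(BJ)/def2-SVP to B3LYP-D3(BJ)/def2-TZVP//B3LYP-D3(BJ)/def2-SVP moves the barrier, counted from the complex of the two partners, by 0.1 kcal/mol: the two values count as about the same. Next, in electronic energy in the gas phase, the change from B3LYP-D3(BJ)/def2-SVP to PBE0-D3(BJ)/def2-SVP//B3LYP-D3(BJ)/def2-SVP lowers the barrier, counted from the complex of the two partners, by 1.3 kcal/mol. For the fourth level, in electronic energy in the gas phase, the change from B3LYP-D3(BJ)/def2-SVP to M06-2X/6-31G(d)//B3LYP-D3(BJ)/def2-SVP raises the barrier, counted from the complex of the two partners, by 1.3 kcal/mol. Finally, in electronic energy in the gas phase, the change from B3LYP-D3(BJ)/def2-SVP to M06-2X/6-311+G(d,p)//B3LYP-D3(BJ)/def2-SVP raises the barrier, counted from the complex of the two partners, by 2.1 kcal/mol.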